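On the nitrone `CC[N+:4](=[CH2:1])[O-:9]` the two reacting termini are C1, a methylene end bonded to N4, and O9, also bonded to N4; N4 carries an ethyl group and a formal positive charge, and O9 a formal negative charge. The alkene `C/[CH:6]=[CH:8]/C1OCCO1` has a trans double bond between C6 and C8: C6 carries a methyl group, and C8 carries a five-membered acetal ring holding two oxygen atoms. Two bonds must form, one from C1 and one from O9, and a five-membered ring closes with N4 inside it. C1-N4 drops to a single bond and C6-C8 drops to a single bond. The fork lies in which alkene carbon meets which terminus. In the paths named methyl-bearing carbon at oxygen, drawn as `CC[N+:4](=[CH2:1])[O-:9].C/[CH:6]=[CH:8]/C1OCCO1>>CC[N:4]1[CH2:1][C@@H:8](C2OCCO2)[C@H:6](C)[O:9]1`, C1-C8 and O9-C6 are the new bonds. In the paths named methyl-bearing carbon at carbon, drawn as `CC[N+:4](=[CH2:1])[O-:9].C/[CH:6]=[CH:8]/C1OCCO1>>CC[N:4]1[CH2:1][C@@H:6](C)[C@H:8](C2OCCO2)[O:9]1`, C1-C6 and O9-C8 are the new bonds. Each of these two patterns comes in an endo and an exo form, named with the methyl group as reference, and that gives four paths from the same two molecules.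

From these structures the forecaster reasoned that O9 would seek the more electrophilic alkene carbon. It argued that the acetal ring would make C8 that carbon, which is probably mistaken, as the usual picture makes C6 the more electrophilic one. The forecaster reasoned that the larger acetal ring would be better placed at the oxygen terminus. On that reasoning, both effects should push O9 onto C8 and C1 onto the methyl-bearing C6. The forecaster expected that the two paths with the methyl-bearing carbon at carbon would have barriers below the two with it at oxygen. The forecaster argued that repulsion between an inward-pointing substituent and the ethyl group on nitrogen would disfavour the endo form. The forecaster judged that this effect would be smaller than the regiochemical one. Within each pair the exo path should therefore have the smaller barrier.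

The setting, unless another is named: electronic energy, ωB97M-V/def2-TZVP//B3LYP-D3(BJ)/def2-SVP, the gas phase, with a barrier measured from the separated molecules. On the ranking of the four barriers, the blind forecast that the barriers would rise in the order the exo methyl-bearing carbon at carbon path, the endo methyl-bearing carbon at carbon path, the exo methyl-bearing carbon at oxygen path and the endo methyl-bearing carbon at oxygen path does not hold: in rising order of the barrier in electronic energy above the separated molecules at ωB97M-V/def2-TZVP//B3LYP-D3(BJ)/def2-SVP in the gas phase: the exo methyl-bearing carbon at oxygen path, 8.7 kcal/mol; the endo methyl-bearing carbon at oxygen path, 11.9 kcal/mol, and the endo methyl-bearing carbon at carbon path, 12.0 kcal/mol, and the exo methyl-bearing carbon at carbon path, 12.5 kcal/mol, about the same.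

Bond orders are Wiberg bond orders in the IAO basis and charges are IAO charges, at B3LYP-D3(BJ)/def2-SVP. At each of the four saddle points the reacting atoms form a ring of five atoms, and the lengths of the two forming bonds can be read there. Tracing the endo paths, the optimised structures have C1-C8 at 2.20 Å and O9-C6 at 2.13 Å at the transition state of the endo methyl-bearing carbon at oxygen path and C1-C6 at 2.11 Å and O9-C8 at 2.13 Å at the transition state of the endo methyl-bearing carbon at carbon path. The exo paths have C1-C6 at 2.13 Å and O9-C8 at 2.12 Å at the transition state of the exo methyl-bearing carbon at carbon path and C1-C8 at 2.15 Å and O9-C6 at 2.13 Å at the transition state of the exo methyl-bearing carbon at oxygen path.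

Comparing the two exo paths, the barrier in electronic energy above the separated molecules at ωB97M-V/def2-TZVP//B3LYP-D3(BJ)/def2-SVP in the gas phase of the exo methyl-bearing carbon at carbon path lies 3.8 kcal/mol above that of the exo methyl-bearing carbon at oxygen path. Within the two paths with the methyl-bearing carbon at oxygen, the barrier in electronic energy above the separated molecules at ωB97M-V/def2-TZVP//B3LYP-D3(BJ)/def2-SVP in the gas phase of the endo methyl-bearing carbon at oxygen path lies 3.2 kcal/mol above that of the exo methyl-bearing carbon at oxygen path. The exo methyl-bearing carbon at oxygen path is favoured over the endo methyl-bearing carbon at oxygen path, of the paths computed. The four barriers cover a range of 3.8 kcal/mol between the lowest and the highest value of the barrier in electronic energy above the separated molecules at ωB97M-V/def2-TZVP//B3LYP-D3(BJ)/def2-SVP in the gas phase in the series.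

How far has each forming bond come? The transition state is early in all four paths. For the two paths with the methyl-bearing carbon at oxygen, the two forming bonds can be compared directly: at the transition state of the endo methyl-bearing carbon at oxygen path, C1-C8 and O9-C6 are about equally far along, and at the transition state of the exo methyl-bearing carbon at oxygen path, C1-C8 and O9-C6 are about equally far along. Charges give a second view of the same structures. The alkene carbon that meets O9 carries a charge of -0.05 e on C6 at the transition state of the endo methyl-bearing carbon at oxygen path, set beside a charge of -0.11 e on C8 at the transition state of the endo methyl-bearing carbon at carbon path. The alkene carbon that meets C1 carries a charge of -0.20 e on C8 at the transition state of the endo methyl-bearing carbon at oxygen path, set beside a charge of -0.15 e on C6 at the transition state of the endo methyl-bearing carbon at carbon path. O9 itself has a charge of -0.46 e on O9 at the transition state of the exo methyl-bearing carbon at oxygen path and a charge of -0.44 e on O9 at the transition state of the exo methyl-bearing carbon at carbon path.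

Ring closure ends at the products, and in rising order of the reaction energy in electronic energy between the separate, relaxed molecules of the two sides at ωB97M-V/def2-TZVP//B3LYP-D3(BJ)/def2-SVP in the gas phase: the endo methyl-bearing carbon at oxygen path, -37.4 kcal/mol, and the exo methyl-bearing carbon at oxygen path, -37.4 kcal/mol, and the endo methyl-bearing carbon at carbon path, -36.7 kcal/mol, and the exo methyl-bearing carbon at carbon path, -36.7 kcal/mol, about the same. A second set of barriers comes from the level used for the geometries. That set includes a 3.7 kcal/mol barrier in electronic energy above the separated molecules at B3LYP-D3(BJ)/def2-SVP in the gas phase on the exo methyl-bearing carbon at oxygen path. It also includes a 7.3 kcal/mol barrier in electronic energy above the separated molecules at B3LYP-D3(BJ)/def2-SVP in the gas phase on the endo methyl-bearing carbon at oxygen path.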